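Notes to self, reactant end of the path. Two molecules as drawn, every bond still the one the left side shows: `Fc1ccc([N:9]=[N+:7]=[N-:1])cc1.N#C[C:8](C#N)=[CH2:5]>>N#C[C:8]1(C#N)[N:1]=[N:7][N:9](c2ccc(F)cc2)[CH2:5]1`.

On the left, `[N-:1]=[N+:7]=[N:9]c1ccc(F)cc1` is the azide: a chain of three nitrogens, N9, N7 and N1, with N9 attached to a benzene ring that has fluorine at the para position. N7 carries the formal plus charge and N1, the terminal nitrogen, the formal minus. The partner `[CH2:5]=[C:8](C#N)C#N` is the alkene: C5 is a methylene end with two hydrogens, and C8 bears two cyano groups and no hydrogen. The double bond C5-C8 joins those two carbons.

The step drawn here, read from left to right, is a 1,3-dipolar cycloaddition of an azide to an alkene. The path runs in one stage.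

Reading across to the right side of the drawing, we get `N#C[C:8]1(C#N)[CH2:5][N:9](c2ccc(F)cc2)[N:7]=[N:1]1`. Two bonds form, N9-C5 and N1-C8. C5-C8 and N7-N9 each drop to a single bond. The product holds a five-membered ring. Going round it: C8, N1, N7, N9, C5, and back to C8. So N9, the nitrogen on the benzene ring, ends up joined to the methylene carbon C5, and the terminal nitrogen N1 ends up joined to C8, the carbon with the two cyano groups. N7 gets no new partner and stays between N1 and N9. Both cyano groups stay on C8, the fluorophenyl group stays on N9, and the ring's drawn double bond joins N1 and N7.

A note on the numbers below: here the level is B3LYP-D3(BJ)/def2-SVP in the gas phase, energies are told in electronic energy and a barrier is measured from the complex of the two partners, save where something else is named. Also, bond orders are Wiberg bond orders in the IAO basis.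

The pairs to keep an eye on are N9 with C5 and N1 with C8, the atoms of the two new bonds. 2% into the stretch of the path in which the bonds change, the electronic energy at B3LYP-D3(BJ)/def2-SVP in the gas phase stands at 6.3 kcal/mol above the complex of the two partners; N9-C5 is 2.44 Å long (bond order 0.09), N1-C8 is 2.84 Å long (0.03).

Where does the transition state lie? The transition state lies at 45% of the stretch of the path in which the bonds change. How high is it? The calculation finds a barrier of 17.1 kcal/mol above the complex of the two partners, in electronic energy at B3LYP-D3(BJ)/def2-SVP in the gas phase. Next to that stands a barrier of 20.0 kcal/mol above the complex of the two partners, in electronic energy at ωB97M-V/def2-TZVP//B3LYP-D3(BJ)/def2-SVP in the gas phase. How far have N9-C5 and N1-C8 come at the transition state? At the transition state the two forming bonds stand, on average, at 37% of their change in bond order; under 40% counts as early and over 60% as late, so it is early; the per cent of the stretch measures something else, the place on the way.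

Then N9-C5 and N1-C8 once more. 99% into the stretch of the path in which the bonds change, the electronic energy at B3LYP-D3(BJ)/def2-SVP in the gas phase stands at 4.8 kcal/mol below the complex of the two partners; N9-C5 is 1.49 Å long (bond order 0.94), N1-C8 is 1.66 Å long (0.83). The path goes on beyond the point at 99% of that stretch: the energy there is still 5.1 kcal/mol above the minimum at the product end of the path. The calculation gives a -9.9 kcal/mol reaction energy between the minima at the two ends of the path, in electronic energy at B3LYP-D3(BJ)/def2-SVP in the gas phase.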